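The forecaster could see the structures, the bonds that change and the kind of calculation asked for, and it could see no number from that calculation. What lay in front of it was this: `CC(=O)/[CH:2]=[N+:4](\C)[CH2-:5].C/[CH:6]=[CH:8]/OC(F)(F)F>>CC(=O)[C@H:2]1[N:4](C)[CH2:5][C@H:6](C)[C@H:8]1OC(F)(F)F`. The step drawn here, read from left to right, is a 1,3-dipolar cycloaddition of an azomethine ylide to an alkene. Partner A is `[CH2-:5]/[N+:4](C)=[CH:2]/C(C)=O`, which bears C2, N4 and C5, and partner B is `C/[CH:6]=[CH:8]/OC(F)(F)F`, which bears C6 and C8.

Start with what the drawing offers. C2 carries the acetyl group and is doubly bonded to N4. N4 carries a methyl group and the formal positive charge. C5 is a methylene end with the formal negative charge. In partner B a double bond joins C6 and C8; C6 carries a methyl group and C8 carries the trifluoromethoxy group. On the right of the drawing, C2-C8 and C5-C6 are the two new bonds. The product has a five-membered ring with one nitrogen in it.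

From there the forecaster worked forward. The forecaster reasoned that the acetyl group on C2 would lower the empty orbital of partner A. It reasoned that this empty orbital and the filled orbital of partner B would make the main contact. It expected the oxygen on C8 to put the largest filled-orbital coefficient on C6, and it expected the acetyl group to draw the empty-orbital coefficient toward C5. The forecaster concluded that C5-C6 should be the more advanced bond. It expected C2-C8 to trail because that bond would join two substituted carbons. The forecaster judged that the trifluoromethyl group would blunt the oxygen's donation, and it judged that the ylide would be only moderately activated. It expected the loss of freedom in bringing two molecules together to add to the free-energy cost. The forecaster expected a central transition state. It guessed a value for the barrier and a length for each new bond.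

Now the calculation, and first the cost of the step. For the energies, unless the sentence names something else, read every energy as free energy (harmonic, 1 atm) at ωB97M-V/def2-TZVP on geometries from B3LYP-D3(BJ)/def2-SVP in the gas phase and every barrier as measured from the separated molecules. The climb to the transition state comes out as a barrier of 20.1 kcal/mol at ωB97M-V/def2-TZVP//B3LYP-D3(BJ)/def2-SVP in the gas phase, in free energy (harmonic, 1 atm), above the separated molecules. The blind forecast of 22.0 kcal/mol for the barrier in free energy (harmonic, 1 atm) above the separated molecules at ωB97M-V/def2-TZVP//B3LYP-D3(BJ)/def2-SVP in the gas phase proved 1.9 kcal/mol too high, which counts as a hit. Where does that cost go? Getting the first molecule into shape takes 10.6 kcal/mol of electronic energy to distort partner A into its transition-state shape at B3LYP-D3(BJ)/def2-SVP in the gas phase. The second molecule needs 9.6 kcal/mol of electronic energy to distort partner B into its transition-state shape at B3LYP-D3(BJ)/def2-SVP in the gas phase. Against these stands an electronic interaction energy of -19.3 kcal/mol between the two distorted partners at the transition state at B3LYP-D3(BJ)/def2-SVP in the gas phase. Between the two ends of the step, the calculation has a -43.1 kcal/mol reaction energy at ωB97M-V/def2-TZVP//B3LYP-D3(BJ)/def2-SVP in the gas phase, in free energy (harmonic, 1 atm), between the separate, relaxed molecules of the two sides.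

Next comes the geometry. The path runs in one stage. The structure in question is the exo one, s-cis at the carbonyl group on C2. Endo and exo go by the alkene's methyl group here, and not by its ether group. At the acetyl end, the optimised structure has C2-C8 at 2.43 Å at the transition state. The forecast of 2.45 Å for C2-C8 proved 0.02 Å too long, which counts as a hit. The methylene end shows C5-C6 at 2.24 Å. On that distance, the forecast of 2.20 Å for C5-C6 proved 0.04 Å too short, which counts as a hit. In the finished ring the calculation has C2-C8 at 1.55 Å at the product end of the path and C5-C6 at 1.56 Å.

How far have the bonds come at the saddle point? For this question, charges are IAO charges and bond orders are Wiberg bond orders in the IAO basis, at B3LYP-D3(BJ)/def2-SVP. The new bonds appear as C2-C8 with a bond order of 0.26 at the transition state and C5-C6 with a bond order of 0.35. Beside them stand C8-C6 with a bond order of 1.53 and C5-N4 with a bond order of 1.35. C2-C8 has covered 26% of the way to its product bond order, and C5-C6 has covered 35% of the way to its product bond order. On average the two forming bonds stand at 31% of their change in bond order. The blind forecast that the transition state would be central does not hold: the transition state is early.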